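The ring of reacting atoms at the saddle point of `O=[C:4]([NH2:8])[CH2:7][C@H]1CO1>>C1O[C@H]1[CH3:7].O=[C:4]=[NH:8]` has four members: C4, C7, H8 and N8. The bonds that change in this step: a carbon-hydrogen bond forms, a carbon-carbon bond breaks, a hydrogen-nitrogen bond breaks and a carbon-nitrogen single bond becomes a double bond; the members of its class, steps that start from one molecule, drawn from two public data sets and recomputed here, share this pattern. Of a structure only the changing bonds, and which of them have an atom in common, decide on membership; 9 non-hydrogen atoms is the largest member's size. The reactant is a primary amide with an epoxide in its side chain. Its carbonyl carbon C4 bears no hydrogen; its three neighbours are the doubly bonded oxygen, the amide nitrogen N8 and the methylene carbon C7. N8 carries two hydrogens, and H8 is the one that takes part in the step. Besides C4, C7 is bonded to two hydrogens and to a carbon of the epoxide, a three-membered ring of two carbons and one oxygen. That ring carbon carries one hydrogen and is the stereocentre of the drawing; the other ring carbon is a methylene group. N8 and C7 are both bonded to C4, which places them one atom apart in the reactant. No atom in these structures has a formal charge. C4-C7 breaks, and one molecule becomes two. N8-H8 breaks, C7-H8 forms and N8-C4 rises to a double bond. Methyloxirane has C7 as a methyl group on the epoxide, with the former H8 as its third hydrogen. Isocyanic acid has C4 doubly bonded to both the oxygen and N8, and N8 bears one hydrogen. In this class one molecule passes through the saddle point; level, geometries and harmonic frequencies: B3LYP-D3(BJ)/def2-SVP, gas phase; both barriers count from the minimum at the reactant end of the path. A barrier with zero-point energy is the electronic barrier plus the change in the energy that vibrations retain at absolute zero. With zero-point energy the barrier of this step reads 76.9 kcal/mol, in electronic energy 82.3 kcal/mol: they differ by the correction, -5.4 kcal/mol. Counted over 163 of the class's steps, the correction has a median of -5.1 kcal/mol; the middle four fifths reach from -6.6 kcal/mol to -3.5 kcal/mol; the step told here lies inside that range. With only the electronic barrier of a further step in hand: take off 5.1 kcal/mol, keep 1.6 kcal/mol as margin; at least four of five counted steps lay inside. 82.3 kcal/mol less 5.1 kcal/mol leaves 77.2 kcal/mol; computed: 76.9 kcal/mol; the gap, 0.3 kcal/mol, lies inside the margin.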